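Every bond of this molecule survives the step, and the start and the end are drawn alike: `CC#CCOc1ccc(S(=O)(=O)N2C[CH2:6][N:5]([C:7](=[O:2])[c:3]3scc[cH:1]3)[CH2:4][C@@H]2C(=O)NO)cc1`. The moving part is C7-N5, which joins the carbonyl carbon bearing the thiophene ring to a nitrogen of the piperazine ring. What happens here is a turn about the bond from carbon to nitrogen of a tertiary amide. The carbonyl carbon meets the thiophene ring through C7-C3, at the ring carbon beside sulfur. The other ring nitrogen carries the sulfonyl group, and the ring carbon bonded to C4 carries the hydroxamic acid arm. Beyond the sulfonyl group lies a benzene ring with a butynyl ether at its far end. Behind both geometries and energies stands the neural network potential OrbMol v2.

The forecaster, seeing only the drawing and the motion, reasoned that rotation had to break the overlap between the nitrogen lone pair and the carbonyl, leaving N5 pyramidal at the saddle point and the axis lengthened. It judged that several effects pulled the barrier below that of a simple dialkyl amide: the electron-rich thiophene donated into the carbonyl in competition with the nitrogen, and the sulfonyl-bearing nitrogen withdrew electron density through the ring. It also held that the thiophene twisted little in the starting form, which left some strain against C4 or C6 to be relieved on rotation, and that the isolated gas-phase molecule lacked any surroundings to stabilise the polar amide. With C4 and C6 both methylene groups, it took the start and the end to be almost equal in energy, allowing only a small asymmetry from the stereocentre beside C4 and from the hydroxamic acid arm. It supposed that the thiophene might turn during rotation to keep its conjugation with the carbonyl, and that the best saddle pointed the nitrogen lone pair away from O2. On these grounds it settled on a figure for the barrier and a length for the axis at the transition state.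

The energies come first, and the shape of the path after them. Barriers start from the starting form, in gas-phase electronic energy, except where stated. The calculation locates a saddle point 13.7 kcal/mol above the start in electronic energy. The barrier comes from one initial conformer. The guess for the barrier in electronic energy, 15.0 kcal/mol, ended up 1.3 kcal/mol too high. The same crossing carries 12.8 kcal/mol as the free energy of activation at 298 K (low modes after Grimme), alongside 12.7 kcal/mol in electronic energy for the reverse step. The end lies 1.0 kcal/mol above the start in electronic energy; in free energy at 298 K the end lies at 0.3 kcal/mol against the start.

Two torsions about the axis trace the turn. The dihedral angle O2-C7-N5-C6 goes from about 145° at the outset to 63° at the top and to about -5° at the finish. At the outset the torsion O2-C7-N5-C4 is about 5°, at the top -68°, at the finish about -150°. The side of O2 is held by C4 at the outset and by C6 at the finish, and at the top C4 and C6 straddle the carbonyl plane and lean toward O2. Just one of the two ways over the top was computed. The remaining numbers describe the axis and its surroundings. C7-N5 is 1.38 Å at the outset, 1.44 Å at the top and 1.37 Å at the finish. On the axis at the transition state the forecaster named 1.45 Å, which is 0.01 Å too long. The angle sum at N5 is 349° at the outset, about 340° at the top and 350° at the finish. At the top C7-O2 is 1.21 Å; it is 1.22 Å at the outset and 1.22 Å at the finish. C7-C3 turns as well on the way: the tilt about C7-C3, counted from flat, goes from about 40° at the outset to about 0° at the top and to about 30° at the finish. The thiophene is more twisted in the starting form than the forecaster expected. The potential aims to copy ωB97M-V with def2-TZVPD.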